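`[H]/N=C(\NCCCCN)NC[C:7]#[CH:8].COc1ccc([N:4]=[N+:9]=[N-:5])cc1`

C8-N4 and C7-N5 have to form in `[H]/N=C(\NCCCCN)NC[C:7]#[CH:8].COc1ccc([N:4]=[N+:9]=[N-:5])cc1>>[H]/N=C(\NCCCCN)NC[c:7]1[cH:8][n:4](-c2ccc(OC)cc2)[n:9][n:5]1`. In kind, the step is a cycloaddition of an azide to a terminal alkyne that gives the 1,4-triazole. Other bonds differ in character between the two sides of the drawing: C8-C7 is a triple bond in the substrate and a ring bond in the product, while N4-N9 and N9-N5 are links of the azide chain in the anisyl azide and ring bonds in the product.

What sits on the reacting atoms? C8 is the terminal carbon of the alkyne and carries one hydrogen. C7 carries a methylene group, which joins the alkyne to a nitrogen of the substrate. N4 carries the anisyl ring, with its methoxy group para to the azide. N5 is the terminal nitrogen of the azide chain, and N9 stands between N4 and N5. The drawn product holds a five-membered ring.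

The drawings leave the real questions open, and a sceptic takes nothing on trust. How far apart are the atoms of each new bond at the transition state? Has one new bond come further than the other? How much multiple-bond character remains in C8-C7, N4-N9 and N9-N5 there? Which partner gives up charge? How high does the barrier lie, and where does the step finish? Behind both geometries and energies stands a neural network potential, OrbMol v2. The potential stands in for ωB97M-V/def2-TZVPD. Energies and geometries both include a correction from a small network taught on like steps at the potential's target DFT level.

Throughout, GFN2-xTB supplied both the charges and the Wiberg bond orders. Distances are the plainest thing to ask for. The saddle point shows C8-N4 of length 2.16 Å and C7-N5 at 2.15 Å. For comparison, the product has a C8-N4 length of 1.35 Å at the path's end and C7-N5 at 1.36 Å at the path's end.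

A distance is only one measure, and the bond orders need checking as well. The forming bonds carry a C8-N4 bond order of 0.23 in the transition state and a C7-N5 bond order of 0.26.

The next thing to examine is the set of bonds whose order goes down. At this structure the alkyne shows a C8-C7 bond order of 2.60, and the azide chain shows an N4-N9 bond order of 1.44 and an N9-N5 bond order of 2.07.

Does charge move between the partners, and in which direction? The substrate has given up electron density at the saddle point, and the anisyl azide has taken up electron density at the transition state.

Only the energies remain to be asked about. For what comes now, gas-phase electronic energy is meant, measured from the complex of the two partners. The saddle point presents a barrier of 26.5 kcal/mol. The step closes with a reaction energy that comes to -68.3 kcal/mol from one end of the path to the other. Only one starting conformer and arrangement of the partners was followed.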